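Question: for the loss of molecular hydrogen from the ring methylene of `[H]/N=C1/CCO1`, how does the barrier change when the level of theory is changed while the geometries are kept?

Answer. The bonds to be made and broken come from the labelled equation `[H]/N=C1/C[CH2:6][O:3]1>>[H][H].[H]/N=C1/C[C-:6]=[O+:3]1`. Two bonds break, C6-H6a and C6-H6b, and both start at the same carbon. One bond forms, H6a-H6b, and it joins the two departing hydrogens into `[H][H]`. C6 is a member of a four-membered ring, where it is bonded to O3 and to the neighbouring methylene carbon. In the reactant it carries two hydrogens; in `[H]/N=C1/C[C-:6]=[O+:3]1` it carries none. There it is drawn with a negative formal charge, O3 with a positive one, and C6-O3 rises to a double bond. The imine group outside the ring is drawn alike on both sides of the equation. At the saddle point the reacting atoms C6, H6a and H6b form a ring of three atoms.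

An energy needs its convention, which is this: barriers are counted from the minimum at the reactant end of the path; unless something else is named they are given in electronic energy, in the gas phase, at B3LYP-D3(BJ)/def2-SVP. The saddle point and the minima on both sides were optimised at B3LYP-D3(BJ)/def2-SVP, and every other level is a single point on those geometries.

Three things are open. What does the dispersion term do to the barrier? What does the step to the other named level do to it? How high is the barrier at each level?

The shifts are taken up ahead of the barriers. On the dispersion term the calculation gives a clear statement: at B3LYP-D3(BJ)/def2-SVP, in electronic energy, the D3(BJ) dispersion term moves the barrier, counted from the minimum at the reactant end of the path, by 0.5 kcal/mol, which counts as about the same. For the change of level it gives the following: set against B3LYP-D3(BJ)/def2-SVP, M06-2X/def2-TZVP//B3LYP-D3(BJ)/def2-SVP raises the barrier, counted from the minimum at the reactant end of the path, by 5.8 kcal/mol, both in electronic energy in the gas phase.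

Now the barriers themselves: according to the calculation, with the saddle point and the minima on both sides kept as optimised at B3LYP-D3(BJ)/def2-SVP, the barrier in electronic energy above the minimum at the reactant end of the path in the gas phase comes to 95.2 kcal/mol at B3LYP-D3(BJ)/def2-SVP, 95.7 kcal/mol at B3LYP/def2-SVP and 101.0 kcal/mol at M06-2X/def2-TZVP.

What remains is the energy of the products relative to the reactant, taken in the same order of levels. At the geometry's own level the calculation gives a reaction energy in electronic energy between the minima at the two ends of the path at B3LYP-D3(BJ)/def2-SVP in the gas phase that comes to 84.9 kcal/mol. With the dispersion term left out it gives a reaction energy in electronic energy between the minima at the two ends of the path at B3LYP/def2-SVP//B3LYP-D3(BJ)/def2-SVP in the gas phase that comes to 84.4 kcal/mol. The third level gives a reaction energy in electronic energy between the minima at the two ends of the path at M06-2X/def2-TZVP//B3LYP-D3(BJ)/def2-SVP in the gas phase that comes to 83.4 kcal/mol.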